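In `CC(C)[C:2](C)=[C:5]=O.FC[CH:9]=[O:3]>>CC(C)[C@@:2]1(C)[C:5](=O)[O:3][C@@H:9]1CF` two bonds have to be made, C2-C9 and C5-O3, and two double bonds, C2-C5 and C9-O3, have to become single.

As drawn, from left to right, this step is a [2+2] cycloaddition of a ketene with a carbonyl compound to a beta-lactone.

What are the two partners? The ketene `C[C:2](=[C:5]=O)C(C)C` is a chain of three atoms joined by double bonds: C5 stands in the middle, bonded to C2 on one side and to its own oxygen on the other. The carbonyl compound `[O:3]=[CH:9]CF` is fluoroacetaldehyde, an aldehyde whose carbonyl group is the pair C9 and O3.

What does the ketene carry at its reacting atoms? C2 is its substituted end. It bears a methyl group and an isopropyl group, and it has no hydrogen. C5 bears nothing beyond C2 and the oxygen. Both groups stay on C2 through the step.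

What does the aldehyde carry at its reacting atoms? C9 bears one hydrogen and a fluoromethyl group. The fluorine stands on the carbon next to C9, one bond away from that reacting atom, and on no reacting atom itself. O3 is bonded to C9 alone.

Which atom meets which? The substituted end of the ketene, C2, goes to the aldehyde carbon, C9. The central ketene carbon, C5, goes to the aldehyde oxygen, O3. Each partner thus gives one carbon to the new carbon-carbon bond, and the new carbon-oxygen bond joins the central carbon of one to the oxygen of the other.

What comes out? The product `CC(C)[C@@:2]1(C)[C:5](=O)[O:3][C@@H:9]1CF` has a four-membered ring. That ring runs from C2 to C5, on to O3, on to C9 and back to C2. C5 keeps its own oxygen outside the ring as a carbonyl group, and it is now bonded to O3 as well, which makes the ring a cyclic ester. C2 now has four carbon neighbours: the methyl carbon, the isopropyl carbon, C5 and C9. C9 has the hydrogen, the fluoromethyl carbon, O3 and C2. As drawn, both C2 and C9 are stereocentres.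

A bond's progress is the share made of its change in Wiberg bond order from end to end of the path; the energies, electronic, in the gas phase, at B3LYP-D3(BJ)/def2-SVP, count from the complex of the two partners. The barrier comes to 27.1 kcal/mol, the reaction energy to -28.3 kcal/mol. The saddle point in numbers: C2-C9 2.10 Å (bond order 0.40) and C5-O3 2.02 Å (bond order 0.29).

At the saddle point the two forming bonds have come 34% of their way on the mean; its class, 342 steps computed alike, has a median of 34%, with eight of ten from 29% to 41%: this step lies inside that span. Of these steps the half with a reaction energy of -30.7 kcal/mol or under has its saddle points at a median of 32%, the other half at 36%: 4 points apart, the more downhill half the less far along, but step by step the tie is weak (a correlation of +0.33 between reaction energy and progress; under +0.50): in this class the two halves do not part clearly; this step is of the less downhill half. Its class beside two others computed alike, in the order of their median reaction energies; each gives that median and the median of how far the bonds have come at the saddle points: 67 steps of the kind an allylboration of an aldehyde: -36.4 kcal/mol, 38%; this step's own class, 342 steps: -30.7 kcal/mol, 34%; 632 steps of the kind an electrocyclic ring opening of a cyclobutenone to a vinylketene: -1.5 kcal/mol, 59%. Eight of ten or more of the steps of this step's class keep within 7 points of its median; allow for as much on a next step of the class.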